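`COC(=O)C[C:1]#[N+:2][S-:7].C/[CH:5]=[CH:8]\C=O>>COC(=O)C[C:1]1=[N:2][S:7][C@@H:5](C)[C@H:8]1C=O`

`Fc1ccccc1[C:1]#[N+:2][S-:7].C/[CH:5]=[CH:8]\C=O>>C[C@@H:5]1[S:7][N:2]=[C:1](c2ccccc2F)[C@@H:8]1C=O`

The pair shown is made of two reactions of a single class: from left to right as drawn, a 1,3-dipolar cycloaddition of a nitrile sulfide to an alkene each time.

The single change between the two reactions is the group on C1: a (methoxycarbonyl)methyl group in the (methoxycarbonyl)methyl member and a 2-fluorophenyl group in the 2-fluorophenyl member. The left-hand side of each member holds two molecules. One is a nitrile sulfide, with C1 triply bonded to N2, N2 bonded to S7, a formal positive charge on N2 and a formal negative charge on S7. The other, common to both members, is an alkene with a methyl group on C5, a formyl group on C8 and the double bond C8-C5. The right-hand side of each member is one molecule, built on a five-membered ring that holds a sulfur atom and a nitrogen atom side by side. Its ring atoms run C1, N2, S7, C5, C8 and back to C1. In both members the new bonds are C1-C8 and S7-C5. C1-N2 is a triple bond on the left-hand side and a double bond on the right-hand side, C8-C5 drops to a single bond, and the formal charges on N2 and S7 are gone. The changed group stands directly on C1 on each side, and C1 is an atom whose bonds change. In the (methoxycarbonyl)methyl member, a methylene carbon bonded to C1 carries the ester group, with that one carbon between the ester group and C1. In the 2-fluorophenyl member, a carbon of the phenyl ring is bonded to C1, and the fluorine stands on the adjacent ring carbon, with two ring carbons between the fluorine and C1.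

Reactants and products keep the structures optimised at B3LYP-D3(BJ)/def2-SVP, at whichever level their energy is computed; the reaction energies compared are electronic ones, for the gas phase; either member's reaction energy is a difference between the separate, relaxed molecules of the two sides: right-hand side less left-hand side; reaction energies are ranked with their signs, the more negative being the lower, and not ranked at 1.0 kcal/mol or less apart. For the reaction energy at M06-2X/def2-TZVP the calculation returns -47.9 kcal/mol for the (methoxycarbonyl)methyl member and -42.2 kcal/mol for the 2-fluorophenyl member; the two differ by 5.7 kcal/mol, with the (methoxycarbonyl)methyl member the lower. The (methoxycarbonyl)methyl member's reaction energy at ωB97M-V/def2-TZVP amounts to -53.3 kcal/mol, the 2-fluorophenyl member's to -48.2 kcal/mol, so that the (methoxycarbonyl)methyl member lies 5.1 kcal/mol lower. The 2-fluorophenyl member's reaction energy less the (methoxycarbonyl)methyl member's equals the energy of an exchange on paper, in which the 2-fluorophenyl member's reaction runs forwards and the (methoxycarbonyl)methyl member's backwards. Putting ωB97M-V/def2-TZVP in place of M06-2X/def2-TZVP shifts the (methoxycarbonyl)methyl member's reaction energy by -5.4 kcal/mol and the 2-fluorophenyl member's by -6.0 kcal/mol; the difference reads +5.7 kcal/mol at M06-2X/def2-TZVP and +5.1 kcal/mol at ωB97M-V/def2-TZVP and so changes by 0.6 kcal/mol. Within the class (1,131 counted pairs from 621 reactions), the median shift of a reaction energy is 6.0 kcal/mol in size, the median change of a difference 0.4 kcal/mol; eight in ten differences change by 0.8 kcal/mol or less; ranking is possible at M06-2X/def2-TZVP for 890 pairs: at ωB97M-V/def2-TZVP the ranking comes out the same in 823, opposite in none, too close to call in 67; this pair is part of that count. Looking ahead to the next pair of this class, the difference at M06-2X/def2-TZVP serves as the estimate at ωB97M-V/def2-TZVP, to within 0.8 kcal/mol eight times out of ten; in 823 of the 890 ranked pairs the lower member stays the same; single reaction energies are shifted at least twice as much, 6.0 kcal/mol against 0.4 kcal/mol in the median; the accuracy of either level is not what these counts test. This pair's own difference changes by 0.6 kcal/mol between the two settings, within the rule's 0.8 kcal/mol; the ranking is the same both times: the (methoxycarbonyl)methyl member lies lower at M06-2X/def2-TZVP and at ωB97M-V/def2-TZVP.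

How often such an estimate holds was counted on some computed cases of the class; for further cases it may hold less often.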